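Read the groups off the drawing of `CC[N+:5](=[CH2:9])[O-:3].FC(F)[C:8]1=[CH:7]CCC1>>CC[N:5]1[CH2:9][C@H:7]2CCC[C@@:8]2(C(F)F)[O:3]1`. In the left-hand partner, N5 bears the ethyl group and the oxygen O3, and it is joined by a double bond to the methylene end C9. N5 carries the formal positive charge and O3 the formal negative one. In the other partner, C7 and C8 share the double bond of a five-membered carbon ring. C8 bears the difluoromethyl group, and C7 bears one hydrogen. As drawn, from left to right, this step is a 1,3-dipolar cycloaddition of a nitrone to an alkene. The group on the reacting carbon of the ring sits under the dipole's middle atom, and the ring that holds the reacting double bond points away from that atom.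

C9 and O3 are the two ends of the chain O3, N5, C9, and N5 stands between them. C9 goes to C7, the ring carbon with the hydrogen. O3 goes to C8, the ring carbon with the difluoromethyl group. C9-C7 forms and O3-C8 forms. C9-N5 drops to a single bond, and C7-C8 drops to a single bond.

In the product, O3, N5, C9, C7 and C8 make up a new ring of five atoms, and the carbon ring shares C7 and C8 with it. N5 keeps its ethyl group, C8 keeps its difluoromethyl group, and the drawing shows no formal charges on this side. C7 and C8 are drawn as stereocentres.

The drawing leaves open the place of the transition state on the path, the height of the barrier and the energy between the two ends. From here on, unless something else is named, an energy here is an electronic energy at B3LYP-D3(BJ)/def2-SVP in the gas phase and a barrier is counted from the complex of the two partners; the bond orders are of Wiberg's kind, in the IAO basis. The atoms to watch are C9 and C7, and O3 and C8. Once 4% of the stretch of the path in which the bonds change lies behind, the electronic energy at B3LYP-D3(BJ)/def2-SVP in the gas phase has come to 4.9 kcal/mol above the complex of the two partners; C9-C7 measures 2.70 Å (bond order 0.07), O3-C8 measures 2.51 Å (0.06).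

Where does the transition state lie? The transition state comes at 45% of the stretch of the path in which the bonds change. The two forming bonds have made 36% of their change in bond order at the transition state, on average: by that measure (under 40% early, over 60% late) it is early; where it lies on the way, in per cent of the stretch, is another measure.

How high is the barrier? The calculation gives a 12.0 kcal/mol barrier at B3LYP-D3(BJ)/def2-SVP in the gas phase, in electronic energy, above the complex of the two partners. Beside it stands a 15.5 kcal/mol barrier at ωB97M-V/def2-TZVP//B3LYP-D3(BJ)/def2-SVP in the gas phase, in electronic energy, above the complex of the two partners. The path runs in one stage.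

What do C9-C7 and O3-C8 measure at the transition state? Once 45% of the stretch of the path in which the bonds change lies behind, the electronic energy at B3LYP-D3(BJ)/def2-SVP in the gas phase has come to 12.0 kcal/mol above the complex of the two partners; C9-C7 measures 2.17 Å (bond order 0.40), O3-C8 measures 2.15 Å (0.30). The path goes on beyond the point at 45% of that stretch: the energy there is still 37.9 kcal/mol above the minimum at the product end of the path. The step as a whole has a reaction energy of -25.9 kcal/mol at B3LYP-D3(BJ)/def2-SVP in the gas phase, in electronic energy, between the minima at the two ends of the path.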